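`FC(F)[C:1]#[N+:6][S-:4].C[C:8](C)=[CH:9]c1ccoc1>>C[C:8]1(C)[S:4][N:6]=[C:1](C(F)F)[C@H:9]1c1ccoc1`

`C[C:1]#[N+:6][S-:4].C[C:8](C)=[CH:9]c1ccoc1>>C[C:1]1=[N:6][S:4][C:8](C)(C)[C@H:9]1c1ccoc1`

As drawn, from left to right, either reaction is a 1,3-dipolar cycloaddition of a nitrile sulfide to an alkene.

The single change between the two structures is the group on C1: the difluoromethyl member carries a difluoromethyl group there, and the methyl member carries a methyl group. The rest of the drawing is common to both members, except that the products are drawn with opposite hands at C9; the hand is arbitrary, as each reaction gives both enantiomers. The nitrile sulfide in each is a chain of three atoms, C1, N6 and S4, with a triple bond C1-N6, a positive formal charge on N6 and a negative formal charge on S4. The alkene is the same molecule in both: C9 and C8 share the double bond, C8 bears two methyl groups, and C9 bears one hydrogen and a furan ring attached through its beta position. Two bonds form, C1-C9 and S4-C8, joining each end of the nitrile sulfide to one alkene carbon. No bond breaks as drawn: C1-N6 drops to a double bond and C9-C8 drops to a single bond. The varied group thus sits directly on a reacting atom, C1, which gains a bond to C9, while the group's own carbon takes part in no bond change. Each product holds a five-membered ring containing one sulfur and one nitrogen atom. In that ring S4 is bonded to N6 and C8, and N6 is doubly bonded to C1, which carries the varied group; C8 keeps its two methyl groups, and C9 keeps its hydrogen and furan ring and is drawn with a defined configuration.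

Each structure is optimised at B3LYP-D3(BJ)/def2-SVP, and the harmonic frequencies are computed on it at the same level; all barriers here come from one level, B3LYP-D3(BJ)/def2-SVP, in the gas phase; the two barriers have one kind of zero: the separated molecules; which barrier is the lower is said only for gaps over 1.0 kcal/mol; zero-point-corrected means that the zero-point energy of the harmonic vibrations is added to the electronic energy. In electronic energy, the difluoromethyl member has a barrier of 2.2 kcal/mol and the methyl member one of 6.6 kcal/mol; the difluoromethyl member's is the lower by 4.4 kcal/mol. The difluoromethyl member comes to a barrier of 3.2 kcal/mol in the zero-point-corrected energy, the methyl member to one of 7.3 kcal/mol; the gap is 4.1 kcal/mol, and the lower barrier is the difluoromethyl member's. From electronic energy to the zero-point-corrected energy the difluoromethyl member's barrier moves by +1.0 kcal/mol and the methyl member's by +0.7 kcal/mol: the gap (the methyl member's barrier less the difluoromethyl member's) goes from +4.4 kcal/mol to +4.1 kcal/mol and so moves by 0.3 kcal/mol. For the 522 pairs counted in this class, which 364 reactions make up, the same change of the kind of energy moves a barrier by 1.1 kcal/mol in the median and a pair's gap by 0.1 kcal/mol, sizes without sign; eight of ten gaps move by 0.3 kcal/mol or less; the order that is called in electronic energy, in 284 pairs, stands in the zero-point-corrected energy in 270, is turned round in none and is too close to call in 14; this pair is one of those counted. Turning to a further pair of the class, the gap in the zero-point-corrected energy is usually found within 0.3 kcal/mol of the gap in electronic energy; a barrier by itself moves by 1.1 kcal/mol in the median, at least twice as far as a gap (0.1 kcal/mol); how true the harmonic treatment is lies outside these numbers. Worked on this pair: a move of 0.3 kcal/mol, within the 0.3 kcal/mol that eight of ten keep; the order of the two holds, with the difluoromethyl member the lower in electronic energy as in the zero-point-corrected energy.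

How often such an estimate holds was counted on some computed cases of the class; for further cases it may hold less often.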